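Bonds to make in `Fc1cc(F)cc([C:7]#[N+:3][S-:9])c1.CC(C)(C)[C:2]#[CH:4]>>CC(C)(C)[c:2]1[c:7](-c2cc(F)cc(F)c2)[n:3][s:9][cH:4]1`: C7-C2 and S9-C4. As drawn, nothing has to break outright. C7-N3 and C2-C4 stay in place as links, but both start as triple bonds and end as bonds of a ring.

Left side: the nitrile sulfide `Fc1cc(F)cc([C:7]#[N+:3][S-:9])c1`. Its chain runs C7, N3, S9. C7 carries the difluorophenyl ring, with the two fluorines meta to that attachment; N3 bears a formal plus and S9 a formal minus. Then the alkyne `[CH:4]#[C:2]C(C)(C)C`: C2 carries the tert-butyl group and C4 carries the terminal hydrogen.

So the job is to join the two ends of a three-atom chain to the two carbons of a triple bond. Those ends can meet those carbons in two ways, and the drawn product takes one of them: C2 on C7, C4 on S9.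

Right side: the product `CC(C)(C)[c:2]1[cH:4][s:9][n:3][c:7]1-c1cc(F)cc(F)c1` has a five-membered ring. Note to self: the ring order is where labels get mixed up, so walk it. C2, C7, N3, S9, C4, back to C2. The aryl-bearing C7 is bonded to the tert-butyl-bearing C2, and C4 keeps its hydrogen and is bonded to S9. The nitrogen-sulfur link comes straight from the starting chain. No atom leaves and no hydrogen moves: two molecules go in, one comes out, and the formal charges are gone from the drawn product.

Next question: how high is the barrier to closing that ring?

Each number in a solvent rests on single points at the gas-phase geometries, in electronic energy at B3LYP-D3(BJ)/def2-SVP, and is set against the gas phase; the barrier is counted from the complex of the two partners; up to 0.5 kcal/mol counts as about the same. The calculation finds a barrier of 20.6 kcal/mol in the gas phase. In the conductor-like model acetonitrile raises the barrier by 1.0 kcal/mol and toluene raises it by 0.5 kcal/mol: the second counts as about the same as in the gas phase. In SMD acetonitrile raises the barrier by 1.5 kcal/mol and toluene raises it by 1.0 kcal/mol. For each solvent the two continuum models, the conductor-like one and SMD, give barriers within 0.5 kcal/mol of each other. The difluorophenyl ring and the tert-butyl group carry no changing bond as drawn. Charges are IAO charges. The labelled atoms are, as drawn, C7, N3 and S9 of the nitrile sulfide and C2 and C4 of the alkyne; at them C7-C2 and S9-C4 form, and C7-N3 and C2-C4 go from triple bonds to ring bonds. At the transition state the labelled atoms bear about as much charge, signs aside, as at the reactant end of the path. Take 100 steps computed alike whose labelled atoms bear about as much charge, signs aside, at the transition state: acetonitrile in the conductor-like model lowers the barrier in 46 of them, leaves it about the same in 36 and raises it in 18; this step is among the 18 with the higher barrier; in SMD acetonitrile raises this step's barrier.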